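Notes to self, starting from the drawn structures. One partner is `[H]/[N:5]=[CH:4]\C`: an imine whose carbon C4 carries a methyl group and a hydrogen, and whose nitrogen N5 carries only a hydrogen. The other is `C[C:8]([N:2]=[CH2:3])=[CH2:6]`: a four-atom chain C3, N2, C8, C6 with a double bond at each end, methylene groups at C3 and C6, and a methyl group on C8, the carbon next to N2. The product `C[C:8]1=[N:2][CH2:3][CH:4](C)[NH:5][CH2:6]1` is a six-membered ring with both methyl groups still in place, one on C4 and one on C8.

Bookkeeping from the drawings. C3-C4 forms and C6-N5 forms, so both ends of the chain get tied to the imine. C4-N5 drops to a single bond, C8-C6 drops to a single bond, and C3-N2 drops to a single bond. C8-N2 rises to a double bond, which is the one double bond left in the product. At the saddle point the reacting atoms form a ring of six atoms.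

All geometries come from B3LYP-D3(BJ)/def2-SVP; the other levels below are single points on them.

What is open: how high is the barrier at the level of the geometries? What does the dispersion term contribute to it? What does each of the other levels give for the same saddle point?

Convention before any number: energies are given in electronic energy at B3LYP-D3(BJ)/def2-SVP in the gas phase, unless something else is named, and a barrier is counted from the separated molecules.

For the starting value, the calculation gives a barrier of 15.8 kcal/mol in electronic energy above the separated molecules at B3LYP-D3(BJ)/def2-SVP in the gas phase. On the dispersion term: at B3LYP-D3(BJ)/def2-SVP, in electronic energy, the D3(BJ) dispersion term lowers the barrier, counted from the separated molecules, by 7.2 kcal/mol. With that term left out, the result is a barrier of 23.1 kcal/mol in electronic energy above the separated molecules at B3LYP/def2-SVP//B3LYP-D3(BJ)/def2-SVP in the gas phase.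

Next level in the list, where the single points yield a barrier of 22.6 kcal/mol in electronic energy above the separated molecules at M06-2X/def2-TZVP//B3LYP-D3(BJ)/def2-SVP in the gas phase. As for the shift, set against B3LYP-D3(BJ)/def2-SVP, M06-2X/def2-TZVP//B3LYP-D3(BJ)/def2-SVP raises the barrier, counted from the separated molecules, by 6.8 kcal/mol, both in electronic energy in the gas phase.

Final level, which returns a barrier of 24.2 kcal/mol in electronic energy above the separated molecules at ωB97M-V/def2-TZVP//B3LYP-D3(BJ)/def2-SVP in the gas phase. For the shift here, set against B3LYP-D3(BJ)/def2-SVP, ωB97M-V/def2-TZVP//B3LYP-D3(BJ)/def2-SVP raises the barrier, counted from the separated molecules, by 8.4 kcal/mol, both in electronic energy in the gas phase.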